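In `C=CCOc1ccc(-c2cccc(F)c2)cc1`, through which ring shape does the allyl group pass on its way from oxygen to a ring carbon, and how high is the barrier on each way?

One benzene ring of the molecule carries the oxygen, and at the position opposite the oxygen it carries a second benzene ring with a fluorine atom. With labels, the boat path is drawn as `Fc1cccc(-[c:5]2cc[c:3]([O:12][CH2:1][CH:10]=[CH2:13])[cH:6][cH:9]2)c1>>Fc1cccc([C:5]2=[CH:9][C@@H:6]([CH2:13][CH:10]=[CH2:1])[C:3](=[O:12])C=C2)c1`, and the chair path as `Fc1cccc(-[c:5]2[cH:9][cH:6][c:3]([O:12][CH2:1][CH:10]=[CH2:13])[cH:2][cH:4]2)c1>>Fc1cccc([C:5]2=[CH:9][C@H:6]([CH2:13][CH:10]=[CH2:1])[C:3](=[O:12])[CH:2]=[CH:4]2)c1`. The atoms that react carry the same labels on both.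

Each path forms one new bond, C6-C13, and breaks one, O12-C1. In the allyl unit, C1-C10 rises to a double bond and C10-C13 drops to a single bond. C3-O12 rises to a double bond. In the ring, C6-C9 drops to a single bond and C9-C5 rises to a double bond. In the product, C6 is a saturated carbon that holds a hydrogen and the allyl group. The two products are drawn as mirror images, but the configuration drawn at C6 is arbitrary: each path gives both enantiomers.

Six atoms, O12, C1, C10, C13, C6 and C3, form the ring in which the bonds form and break. The fork lies in the shape of that ring at the saddle point: on one path its six atoms lie roughly as in the boat form of cyclohexane, on the other roughly as in the chair form.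

Three questions stay open. How far have the two bonds come at each saddle point? How high is each barrier? And what sets the two transition states apart?

Bond changes need a scale: bond orders are Wiberg bond orders in the IAO basis, at B3LYP-D3(BJ)/def2-SVP. Along the boat path the calculation reaches a saddle point with lengths of 2.28 Å for C6-C13 and 2.23 Å for O12-C1 at the boat transition state. At that structure, the two forming and breaking bonds have made 55% of their change in bond order on average. The chair path comes to a saddle point with lengths of 2.21 Å for C6-C13 and 2.15 Å for O12-C1 at the chair transition state. At that structure, the two forming and breaking bonds have made 55% of their change in bond order on average. The transition state is central in both paths.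

Now for the energies: what follows is electronic energy at ωB97M-V/def2-TZVP on geometries from B3LYP-D3(BJ)/def2-SVP in the gas phase wherever nothing else is named, with each barrier counted from the reactant at its lowest located minimum. Start with the two products: the reaction energy in electronic energy between the separate, relaxed molecules of the two sides at ωB97M-V/def2-TZVP//B3LYP-D3(BJ)/def2-SVP in the gas phase on the boat path, 9.7 kcal/mol, and that on the chair path, 9.7 kcal/mol, are about the same.

How high are the two saddle points? Going from the boat path to the chair path lowers the barrier in electronic energy above the reactant at its lowest located minimum at ωB97M-V/def2-TZVP//B3LYP-D3(BJ)/def2-SVP in the gas phase by 4.8 kcal/mol, from 45.3 kcal/mol to 40.5 kcal/mol. Of the two ways through the ring, the chair path is favoured over the boat path, of the paths computed. A second pair of barriers stands beside the first: the barrier in electronic energy above the reactant at its lowest located minimum at B3LYP-D3(BJ)/def2-SVP in the gas phase on the chair path, 34.6 kcal/mol, is lower than that on the boat path, 38.1 kcal/mol.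

What differs at the saddle points themselves? Take the forming bond. C6-C13 at the chair transition state, 2.21 Å, is shorter than that bond at the boat transition state, 2.28 Å. The breaking bond comes next. O12-C1 at the chair transition state, 2.15 Å, is shorter than that bond at the boat transition state, 2.23 Å.

Which of the two bonds has come further on each path? At the boat transition state, O12-C1 is further along than C6-C13, and at the chair transition state, O12-C1 is further along than C6-C13.

How evenly do the two bonds change on each path? The synchronicity at the boat transition state, 0.64, is smaller than that at the chair transition state, 0.71.

Does the barrier go along with the O12-C1 distance at the transition state?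

In this pair the lower barrier in electronic energy above the reactant at its lowest located minimum at ωB97M-V/def2-TZVP//B3LYP-D3(BJ)/def2-SVP in the gas phase goes with the shorter O12-C1 distance at the transition state.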